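`C/[N:4]=[N+:1](\C)[N-:3]C(=O)C(F)(F)F.c1coc([C:8]#[CH:2])n1`

Five atoms make the ring here: N4, N1 and N3 from the three-nitrogen reactant, C8 and C2 from the alkyne. Every member of the series closes this same ring, and the atom labels carry over to all five. Written out for the oxazol-2-yl case, the reaction is `C/[N:4]=[N+:1](\C)[N-:3]C(=O)C(F)(F)F.c1coc([C:8]#[CH:2])n1>>C[N:4]1[N:1](C)[N:3](C(=O)C(F)(F)F)[C:8](c2ncco2)=[CH:2]1`.

The three-nitrogen reactant stays the same throughout: `C/[N:4]=[N+:1](\C)[N-:3]C(=O)C(F)(F)F`. N1 carries the formal positive charge and N3 the formal negative one. N3 also bears the trifluoroacetyl group, while N4 and N1 each bear a methyl group. N4 is double-bonded to N1, and N1 is single-bonded to N3.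

The other reactant is a terminal alkyne. C2 is the carbon with the hydrogen on it, and C8 is the carbon with the group on it. Two new bonds form: N4-C2 and N3-C8. N4-N1 drops to a single bond as drawn, and C2-C8 goes from a triple bond to a double bond. At the transition state the reacting atoms form a ring of five. The drawn product, `CN1C=C(c2ncco2)N(C(=O)C(F)(F)F)N1C`, is a five-membered ring with three nitrogens in a row and one carbon-carbon double bond. The varied group ends up on the ring carbon next to the nitrogen with the trifluoroacetyl group.

The only thing that differs is the group on C8, and C8 is itself a reacting atom, one end of the new bond to N3. The five alkynes, in the order I want to go through them, are `C#Cc1ncco1` (oxazol-2-yl), `C#Cc1ccccn1` (2-pyridyl), `C#Cc1cccnc1` (3-pyridyl), `C#CC(C)C` (isopropyl) and `C#CCC` (ethyl).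

Grouping them as drawn gives three groups with a ring and two open chains. The oxazol-2-yl ring has five atoms, and its carbon on C8 sits between the ring nitrogen and the ring oxygen. The pyridyl rings have six atoms. In 2-pyridyl the carbon on C8 is bonded directly to the ring nitrogen, and in 3-pyridyl one carbon stands between them. That puts oxazol-2-yl and 2-pyridyl in one pair, each with a ring nitrogen right next to the attachment carbon, and 3-pyridyl by itself. In the chains, the isopropyl carbon on C8 bears two methyl groups and the ethyl carbon on C8 bears one.

Open questions for these notes: how high is the barrier for each group, and which other quantity changes from member to member along with it?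

A note to self for the energies: what follows is electronic energy at ωB97M-V/def2-TZVP on geometries from B3LYP-D3(BJ)/def2-SVP in the gas phase wherever nothing else is named, with each barrier counted from the separated molecules.

Start with the pair that has the ring nitrogen next to the attachment carbon: the barrier in electronic energy above the separated molecules at ωB97M-V/def2-TZVP//B3LYP-D3(BJ)/def2-SVP in the gas phase for the 2-pyridyl member, 10.7 kcal/mol, is lower than that for the oxazol-2-yl member, 12.1 kcal/mol. For the remaining ring, the calculation gives a 12.8 kcal/mol barrier in electronic energy above the separated molecules at ωB97M-V/def2-TZVP//B3LYP-D3(BJ)/def2-SVP in the gas phase for the 3-pyridyl member. As for the two chains, the barrier in electronic energy above the separated molecules at ωB97M-V/def2-TZVP//B3LYP-D3(BJ)/def2-SVP in the gas phase for the isopropyl member, 11.3 kcal/mol, and that for the ethyl member, 12.1 kcal/mol, are about the same. The whole group of five covers a range of 2.1 kcal/mol between the lowest and the highest value of the barrier in electronic energy above the separated molecules at ωB97M-V/def2-TZVP//B3LYP-D3(BJ)/def2-SVP in the gas phase in the series.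

Now the reaction energy, ring groups then chains. The calculation assigns a reaction energy of -64.0 kcal/mol in electronic energy between the separate, relaxed molecules of the two sides at ωB97M-V/def2-TZVP//B3LYP-D3(BJ)/def2-SVP in the gas phase for the oxazol-2-yl member. Beside that stands a reaction energy of -64.6 kcal/mol in electronic energy between the separate, relaxed molecules of the two sides at ωB97M-V/def2-TZVP//B3LYP-D3(BJ)/def2-SVP in the gas phase for the 2-pyridyl member. The third ring group brings a reaction energy of -61.2 kcal/mol in electronic energy between the separate, relaxed molecules of the two sides at ωB97M-V/def2-TZVP//B3LYP-D3(BJ)/def2-SVP in the gas phase for the 3-pyridyl member. Moving to the chains, the computed value is a reaction energy of -63.3 kcal/mol in electronic energy between the separate, relaxed molecules of the two sides at ωB97M-V/def2-TZVP//B3LYP-D3(BJ)/def2-SVP in the gas phase for the isopropyl member. Next to it goes a reaction energy of -62.7 kcal/mol in electronic energy between the separate, relaxed molecules of the two sides at ωB97M-V/def2-TZVP//B3LYP-D3(BJ)/def2-SVP in the gas phase for the ethyl member.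

Next, the bonds at the transition state. To keep the definition straight, bond orders are Wiberg bond orders in the IAO basis, at B3LYP-D3(BJ)/def2-SVP. In the calculation, the transition state is early in all five members. Taking one ring group and one chain as samples, on average the two forming bonds stand at 28% of their change in bond order at the transition state of the oxazol-2-yl member, and on average the two forming bonds stand at 30% of their change in bond order at the transition state of the isopropyl member.

And the distances themselves? Take the new bond at C2 alone, N4-C2: in rising order of the length of N4-C2 at the transition state: the 2-pyridyl member, 1.98 Å, and the oxazol-2-yl member, 1.99 Å, and the 3-pyridyl member, 2.00 Å, about the same; the ethyl member, 2.06 Å, and the isopropyl member, 2.06 Å, about the same. Now the new bond at C8, N3-C8, the one that starts at the carbon with the varied group: in rising order of the length of N3-C8 at the transition state: the ethyl member, 2.27 Å, and the isopropyl member, 2.29 Å, about the same; the 2-pyridyl member, 2.35 Å, and the oxazol-2-yl member, 2.37 Å, and the 3-pyridyl member, 2.38 Å, about the same.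

One quantity remains on my list. How evenly do the two new bonds change? In rising order of the synchronicity at the transition state: the 2-pyridyl member, 0.74, and the 3-pyridyl member, 0.74, and the oxazol-2-yl member, 0.76, about the same; the isopropyl member, 0.86, and the ethyl member, 0.87, about the same.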